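Look at the two molecules as drawn before you think about any energy. The dipole is `[CH2:8]=[N+:2]=[N-:9]`, a chain of three atoms with the methylene carbon C8 at one end and N9 at the other. The partner is `CC(=O)C1=CC(=O)[CH:3]=[CH:7]C1=O`, a six-membered ring with two ring carbonyl groups and an acetyl group. C3 and C7 are the two carbons of the ring double bond that carries only hydrogens, and each of them sits next to one ring carbonyl group. The acetyl group stands on the other double bond of the ring. What has to happen? C8-C7 forms and N9-C3 forms, and the product `CC(=O)C1=CC(=O)[C@@H]2N=NC[C@@H]2C1=O` holds a new five-membered ring joined to the old one.

How high would you place the saddle point from the structures alone? The forecaster reasoned that a double bond flanked by two carbonyl groups should pair well with the occupied orbital of this dipole. It thought that giving up the conjugation of the ring and making two bonds at once would add some cost. For the reaction energy the forecaster argued that two pi bonds become two sigma bonds, and it expected the lost conjugation to temper the release.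

Now you need a convention: unless something else is named, an energy here is an electronic energy at ωB97M-V/def2-TZVP on geometries from B3LYP-D3(BJ)/def2-SVP in the gas phase, and a barrier is counted from the separated molecules. For this cycloaddition the calculation finds a barrier of 8.6 kcal/mol in electronic energy above the separated molecules at ωB97M-V/def2-TZVP//B3LYP-D3(BJ)/def2-SVP in the gas phase. On the height of the saddle point, the blind forecast of 11.0 kcal/mol for the barrier in electronic energy above the separated molecules at ωB97M-V/def2-TZVP//B3LYP-D3(BJ)/def2-SVP in the gas phase was 2.4 kcal/mol too high. Between the two sides stands a reaction energy in electronic energy between the separate, relaxed molecules of the two sides at ωB97M-V/def2-TZVP//B3LYP-D3(BJ)/def2-SVP in the gas phase that comes to -32.1 kcal/mol. The blind forecast of -32.0 kcal/mol for the reaction energy in electronic energy between the separate, relaxed molecules of the two sides at ωB97M-V/def2-TZVP//B3LYP-D3(BJ)/def2-SVP in the gas phase was 0.1 kcal/mol too high, which counts as a hit.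

Is that the only barrier you can quote for this saddle point? Change the kind of energy, step by step. With the vibrations at rest included you get a barrier of 10.4 kcal/mol in electronic energy with zero-point energy above the separated molecules at ωB97M-V/def2-TZVP//B3LYP-D3(BJ)/def2-SVP in the gas phase. The next kind yields a barrier of 9.6 kcal/mol in enthalpy above the separated molecules at ωB97M-V/def2-TZVP//B3LYP-D3(BJ)/def2-SVP in the gas phase. The free energy of activation is the difference in free energy between the transition state and the chosen starting point, and it is the quantity that enters a rate expression. Here it comes out as a barrier of 22.1 kcal/mol in free energy (harmonic, 1 atm) above the separated molecules at ωB97M-V/def2-TZVP//B3LYP-D3(BJ)/def2-SVP in the gas phase. Treat the low modes differently and you read a barrier of 22.5 kcal/mol in free energy (low modes after Grimme, 1 atm) above the separated molecules at ωB97M-V/def2-TZVP//B3LYP-D3(BJ)/def2-SVP in the gas phase. Change the standard state as well and you have a barrier of 20.6 kcal/mol in free energy (low modes after Grimme, 1 M) above the separated molecules at ωB97M-V/def2-TZVP//B3LYP-D3(BJ)/def2-SVP in the gas phase.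

And from where do you count? The two partners can form a complex on their way, and from that starting point the same saddle point stands as a barrier of 14.4 kcal/mol in electronic energy above the complex of the two partners at ωB97M-V/def2-TZVP//B3LYP-D3(BJ)/def2-SVP in the gas phase.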